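Look at the starting structure, `COC(OC)[CH2:9]/[CH:1]=[CH:6]\[CH:7]=[CH2:8]`, and begin at C9. You find a methylene carbon that carries H9 and a second hydrogen. One neighbour of C9 is an acetal carbon with two methoxy groups on it. The other neighbour is C1, and from there the chain runs on as a diene: a double bond C1-C6, a single bond C6-C7, and a double bond C7-C8 with a methylene end at C8. Across C1-C6, C9 and C7 stand cis.

What has to happen? H9 leaves C9 and lands on C8, at the other end of the diene. The H9-C9 bond breaks. The H9-C8 bond forms. C9-C1 rises to a double bond, C6-C7 rises to a double bond, C1-C6 drops to a single bond and C7-C8 drops to a single bond. Written as one line, the step is `COC(OC)[CH2:9]/[CH:1]=[CH:6]\[CH:7]=[CH2:8]>>COC(OC)/[CH:9]=[CH:1]/[CH:6]=[CH:7]\[CH3:8]`. And the acetal group? None of its own bonds changes, yet it sits directly on C9.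

So where is the fork? The bonds are the same on both paths, and the paths go by the names of their products. The EZ-alkenes path ends in `[CH3:8]/[CH:7]=[CH:6]\[CH:1]=[CH:9]\C(OC)OC`, and the ZZ-alkenes path ends in `[CH3:8]/[CH:7]=[CH:6]\[CH:1]=[CH:9]/C(OC)OC`. On the EZ-alkenes path the acetal group stands trans to C6 across C9-C1. On the ZZ-alkenes path it stands cis to C6 across C9-C1. Across C6-C7 both products have C1 and C8 cis.

What would you guess from the drawing alone? The forecaster reasoned that the same hydrogen shift would run on both paths. It reasoned that the acetal group and the remaining hydrogen on C9 would take one outer and one inner position at the transition state. The forecaster thought that the outer position for the acetal group would lead to the EZ-alkenes product, and that the inner position would lead to the ZZ-alkenes product. With two methoxy groups on it, the acetal carbon should take up a lot of room. The inner position should therefore cost real energy. The forecaster expected that the EZ-alkenes path would have the lower barrier, and it judged that this cost would set the gap between the two barriers.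

The level is ωB97M-V/def2-TZVP//B3LYP-D3(BJ)/def2-SVP in the gas phase and the energies are given in electronic energy, unless something else is named; a barrier is counted from the reactant at its lowest located minimum. On the order of the two paths, the blind forecast that the EZ-alkenes path would have the lower barrier holds: the barrier in electronic energy above the reactant at its lowest located minimum at ωB97M-V/def2-TZVP//B3LYP-D3(BJ)/def2-SVP in the gas phase on the ZZ-alkenes path, 40.6 kcal/mol, is higher than that on the EZ-alkenes path, 37.3 kcal/mol. The blind forecast of 3.0 kcal/mol for the gap by which the EZ-alkenes path would lie below the other, both barriers taken in electronic energy above the reactant at its lowest located minimum at ωB97M-V/def2-TZVP//B3LYP-D3(BJ)/def2-SVP in the gas phase, came out 0.3 kcal/mol too small, which counts as a hit.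

Now follow each path to its transition state. How far has H9 travelled between C9 and C8? The bond orders are of Wiberg's kind, in the IAO basis and the charges are IAO charges, at B3LYP-D3(BJ)/def2-SVP. Take the EZ-alkenes path: H9-C8 at the EZ-alkenes transition state, 1.43 Å, and H9-C9, 1.43 Å, are about the same. At the EZ-alkenes transition state, H9-C9 and H9-C8 are about equally far along. Now the ZZ-alkenes path, where H9-C8 at the ZZ-alkenes transition state, 1.41 Å, is shorter than H9-C9, 1.46 Å. At the ZZ-alkenes transition state, H9-C9 and H9-C8 are about equally far along. Where on the path does that put the saddle point? The transition state is central in both paths.

What about the two products? The reaction energy in electronic energy between the separate, relaxed molecules of the two sides at ωB97M-V/def2-TZVP//B3LYP-D3(BJ)/def2-SVP in the gas phase on the ZZ-alkenes path, 1.3 kcal/mol, is higher than that on the EZ-alkenes path, -0.3 kcal/mol.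

Now set the two barriers side by side, from their common zero. The barrier in electronic energy above the reactant at its lowest located minimum at ωB97M-V/def2-TZVP//B3LYP-D3(BJ)/def2-SVP in the gas phase of the ZZ-alkenes path lies 3.3 kcal/mol above that of the EZ-alkenes path. At the fork, the EZ-alkenes path is favoured over the ZZ-alkenes path, of the paths computed.

Where do the two transition states stand once you compare them atom by atom? The two paths are about the same in the H9-C8 distance, the H9-C9 distance, the charge on H9, the charge on C9 and the charge on C8, all at the transition state.

One last pair of barriers deserves your eye. The barrier in electronic energy above the reactant at its lowest located minimum at B3LYP-D3(BJ)/def2-SVP in the gas phase on the EZ-alkenes path, 33.7 kcal/mol, is lower than that on the ZZ-alkenes path, 37.0 kcal/mol.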